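The reaction as drawn is `Clc1cccc([C:4]#[N+:1][O-:7])c1.C/[CH:6]=[CH:3]/C=O>>C[C@@H:6]1[C:4](c2cccc(Cl)c2)=[N:1][O:7][C@H:3]1C=O`. C4 carries a chlorophenyl ring and is bonded to N1, which bears O7. C6 carries a methyl group, C3 carries the aldehyde group, and a double bond joins C6 and C3. As drawn, from left to right, this step is a 1,3-dipolar cycloaddition of a nitrile oxide to an alkene. Two bonds form, C4-C6 and O7-C3, while C6-C3 drops to a single bond and C4-N1 drops from a triple to a double bond. The drawn product contains a five-membered ring. At the transition state the reacting atoms form a ring of five atoms, and the path is s-cis: the oxygen of the carbonyl group on C3 lies on the same side of its bond to C3 as the double bond C6-C3.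

How high should the climb be? The forecaster reasoned that the chlorine-substituted aryl group on C4 would stabilise the dipole and slightly raise the barrier. It reasoned that the conjugating aldehyde group would lower the barrier by narrowing the frontier orbital gap. The methyl group on C6 should add some resistance to the new bond at that carbon. The forecaster judged that these effects would balance. For the reaction energy, the forecaster reasoned that two strong single bonds would replace two pi bonds. The ring closure should exact a small penalty. The lost conjugation between aldehyde and alkene should cost some energy. The aryl-conjugated carbon-nitrogen double bond should keep some stabilisation.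

For the numbers, what follows is electronic energy at ωB97M-V/def2-TZVP on geometries from B3LYP-D3(BJ)/def2-SVP in the gas phase, with each barrier counted from the separated molecules, wherever nothing else is named. The calculation gives a barrier of 13.4 kcal/mol in electronic energy above the separated molecules at ωB97M-V/def2-TZVP//B3LYP-D3(BJ)/def2-SVP in the gas phase. On this height, the blind forecast of 13.0 kcal/mol for the barrier in electronic energy above the separated molecules at ωB97M-V/def2-TZVP//B3LYP-D3(BJ)/def2-SVP in the gas phase proved 0.4 kcal/mol too low, which counts as a hit.

The same saddle point can be quoted at other levels. Level after level on the same structures (the saddle point and the minima on both sides, from B3LYP-D3(BJ)/def2-SVP), the barrier in electronic energy above the separated molecules in the gas phase reads 7.9 kcal/mol at B3LYP-D3(BJ)/def2-SVP, 14.4 kcal/mol at M06-2X/6-311+G(d,p), 12.0 kcal/mol at M06-2X/6-31G(d) and 13.4 kcal/mol at ωB97M-V/def2-TZVP. Between the levels, going from B3LYP-D3(BJ)/def2-SVP to M06-2X/6-311+G(d,p)//B3LYP-D3(BJ)/def2-SVP, in electronic energy in the gas phase, raises the barrier, counted from the separated molecules, by 6.5 kcal/mol, and going from B3LYP-D3(BJ)/def2-SVP to M06-2X/6-31G(d)//B3LYP-D3(BJ)/def2-SVP, in electronic energy in the gas phase, raises the barrier, counted from the separated molecules, by 4.1 kcal/mol.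

Continuum media come last. The barrier, counted from the separated molecules, rises by 2.1 kcal/mol on the way from the gas phase into a conductor-like polarizable continuum model of acetonitrile, at B3LYP-D3(BJ)/def2-SVP, in electronic energy, and the barrier, counted from the separated molecules, rises by 2.0 kcal/mol on the way from the gas phase into the SMD (solvation model based on density) continuum model of acetonitrile, at B3LYP-D3(BJ)/def2-SVP, in electronic energy. For the other medium, the barrier, counted from the separated molecules, rises by 1.1 kcal/mol on the way from the gas phase into a conductor-like polarizable continuum model of toluene, at B3LYP-D3(BJ)/def2-SVP, in electronic energy, and the barrier, counted from the separated molecules, rises by 2.0 kcal/mol on the way from the gas phase into the SMD (solvation model based on density) continuum model of toluene, at B3LYP-D3(BJ)/def2-SVP, in electronic energy.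

The step leads on to the isoxazoline ring of the product. The path ends with a reaction energy of -40.2 kcal/mol in electronic energy between the minima at the two ends of the path at ωB97M-V/def2-TZVP//B3LYP-D3(BJ)/def2-SVP in the gas phase. The geometry level gives a reaction energy of -29.6 kcal/mol in electronic energy between the minima at the two ends of the path at B3LYP-D3(BJ)/def2-SVP in the gas phase. The two sides show a reaction energy of -45.6 kcal/mol in electronic energy between the separate, relaxed molecules of the two sides at ωB97M-V/def2-TZVP//B3LYP-D3(BJ)/def2-SVP in the gas phase. The blind forecast of -42.0 kcal/mol for the reaction energy in electronic energy between the separate, relaxed molecules of the two sides at ωB97M-V/def2-TZVP//B3LYP-D3(BJ)/def2-SVP in the gas phase proved 3.6 kcal/mol too high.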